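`C=CC[N:2]=[N+:1]=[N-:4].C[C:9]1=[CH:3]C1`

How far along its path does the saddle point of this step lie, and where does that place it among the steps of its class? The ring of atoms in which the bonds change holds N2, N1, N4, C3 and C9, five atoms at the saddle point, and they stand in the reaction `C=CC[N:2]=[N+:1]=[N-:4].C[C:9]1=[CH:3]C1>>C=CC[N:2]1[N:1]=[N:4][C@H:3]2C[C@@:9]12C`. The step drawn here, read from left to right, is a 1,3-dipolar cycloaddition of an azide to an alkene.

The azide is `C=CC[N:2]=[N+:1]=[N-:4]`: three nitrogen atoms in a row, N2, then N1, then N4, with a formal positive charge on N1 in the middle and a formal negative charge on the terminal N4. The alkene is `C[C:9]1=[CH:3]C1`, a three-membered ring of carbon atoms with its double bond between C9 and C3; the remaining ring atom is a methylene carbon.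

Two bonds form in this step. N2-C9 joins the nitrogen that carries the substituent to the alkene carbon that carries the methyl group. N4-C3 joins the bare terminal nitrogen to the alkene carbon that carries hydrogen. C9-C3 drops to a single bond, and N2-N1 drops to a single bond. N1-N4 is drawn as a double bond on both sides of the arrow, and the product shows neither of the formal charges. The product is `C=CC[N:2]1[N:1]=[N:4][C@H:3]2C[C@:9]21C`. In it N2, N1, N4, C3 and C9 form a five-membered ring, which shares the C9-C3 bond with the three-membered ring of the alkene, and C3 and C9 are stereocentres as drawn.

Now the groups at the reacting atoms. N2 bears an allyl group: a methylene carbon attached to N2, then a vinyl end whose carbon-carbon double bond is drawn unchanged on both sides. N1 and N4 bear no group. C9 bears the methyl group and the ring methylene carbon. C3 bears one hydrogen and the same ring methylene carbon. C9 carries no hydrogen, and C3 carries one. In the product C9 has four neighbours other than hydrogen: N2, C3, the methyl carbon and the ring methylene carbon.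

Counted from the complex of the two partners, the energies are electronic, at B3LYP-D3(BJ)/def2-SVP in the gas phase; how far a bond has come is measured by the share made of its change in Wiberg bond order from end to end of the path. The step has a barrier of 14.8 kcal/mol and a reaction energy of -48.0 kcal/mol. The saddle point has N2-C9 at 2.26 Å (bond order 0.24) and N4-C3 at 2.25 Å (bond order 0.27). 25%: so far, on the mean, the two forming bonds have come at the saddle point; over 434 steps of the class, computed alike, the median is 35%, and the middle eight tenths run from 26% to 39%: this step lies at the lower edge of that span, within a point of its end. Of these steps the half with a reaction energy of -21.0 kcal/mol or under has its saddle points at a median of 34%, the other half at 37%: in this class the bonds have come less far at the saddle points of the more downhill steps; this step is of the more downhill half. The 87 classes computed alike, cut in three by their median reaction energies: in the most downhill third (-107.9 kcal/mol to -31.5 kcal/mol) the classes' saddle points lie at a median of 27%, in the middle third at 39%, in the third at the uphill end (-9.5 kcal/mol to +39.7 kcal/mol) at 51%; this step's class, at -21.0 kcal/mol, is of the middle third; for related steps textbooks know this direction, the more downhill the earlier the saddle point, as the Hammond postulate. A next step of this step's class has 9 points to allow for around the class's median: eight of ten or more of its steps keep within that; less far the more downhill that next step is.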